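`[cH:8]1[cH:1][n:11][n:3][cH:6][n:2]1.CS[C:9](C)=[CH2:5]>>CS[C@:9]1(C)[C@H:1]2[CH:8]=[N:2][C@H:6]([N:3]=[N:11]2)[CH2:5]1`

`[cH:8]1[cH:1][n:11][n:3][cH:6][n:2]1.CC(=O)[C:9](C)=[CH2:5]>>CC(=O)[C@@:9]1(C)[C@@H:1]2[CH:8]=[N:2][C@@H:6]([N:3]=[N:11]2)[CH2:5]1`

One class holds both reactions shown: taken from left to right as drawn, either one is a Diels-Alder reaction of an azine with an alkene or allene.

Both the methylthio member and the acetyl member use the same azine on the left-hand side, a six-membered ring of C8, C1, N11, N3, C6 and N2, and the same kind of alkene partner, a methylene end C5 double-bonded to C9, with a methyl group on C9. The right-hand side of each is a single bridged bicyclic molecule: C1 and C6 are the bridgeheads, linked by three two-atom bridges, N11-N3, C8-N2 and C9-C5. Two bonds stand there that the left-hand side lacks: C1-C9 forms and C6-C5 forms. C9-C5 drops to a single bond. In the old ring, C1-N11, N3-C6, C8-C1 and C6-N2 each drop to a single bond, while N11-N3 and C8-N2 each rise to a double bond. The one changed group sits on C9: the methylthio member has the methylthio group there, attached through its sulfur, and the acetyl member has the acetyl group, attached through its carbonyl carbon. On the left-hand side that places it directly on an alkene carbon whose bonds change; on the right-hand side it stands on the same atom, now a ring carbon bonded to C1 and C5.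

Right-hand side less left-hand side, taken between the separate, relaxed molecules of the two sides: that is either member's reaction energy; in the solvent model no structure is relaxed again: reactants and products stand as optimised in the gas phase; the reaction energies compared are electronic ones, from the single level B3LYP-D3(BJ)/def2-SVP; a difference of 1.0 kcal/mol or less is too close to call; above that, the lower reaction energy is the more negative or less positive one.

The methylthio member's reaction energy in the gas phase amounts to -11.2 kcal/mol, the acetyl member's to -11.9 kcal/mol; neither is named as the lower, since 0.7 kcal/mol is too close to call.

For the reaction energy in a conductor-like polarizable continuum model of acetonitrile the calculation returns -9.4 kcal/mol for the methylthio member and -10.5 kcal/mol for the acetyl member; the difference comes to 1.1 kcal/mol, and the lower value belongs to the acetyl member.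

Subtracting the methylthio member's reaction energy from the acetyl member's gives the energy of a formal exchange: the acetyl member's reaction forwards, the methylthio member's backwards.

From the gas phase to the conductor-like model of acetonitrile, +1.8 kcal/mol is the shift of the methylthio member's reaction energy and +1.4 kcal/mol that of the acetyl member's: the difference goes from -0.7 kcal/mol to -1.1 kcal/mol, a change of 0.4 kcal/mol.

Within the class (319 counted pairs from 277 reactions), the median shift of a reaction energy is 1.5 kcal/mol in size, the median change of a difference 0.7 kcal/mol; eight in ten differences change by 1.3 kcal/mol or less; ranking is possible in the gas phase for 233 pairs: in the conductor-like model of acetonitrile the ranking comes out the same in 207, opposite in none, too close to call in 26; the pairs counted for the class include this pair.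

In the case of one more pair from this class, carry the difference in the gas phase over unchanged; eight times out of ten the difference in the conductor-like model of acetonitrile lies within 1.3 kcal/mol of that; the lower member stays the lower in 207 of 233 pairs that can be ranked; a difference changes by 0.7 kcal/mol in the median, a reaction energy on its own shifts by 1.5 kcal/mol: at least twice as much; the accuracy of the continuum model is not what these counts test.

In this pair the difference changes by 0.4 kcal/mol, within the rule's 1.3 kcal/mol; the call is too close in the gas phase; in the conductor-like model of acetonitrile the lower reaction energy belongs to the acetyl member.

How often such an estimate holds was counted on some computed cases of the class; for further cases it may hold less often.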